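`O=[S@:9]1[O:2][CH2:6][CH:3]=[CH:4][C@H:5]1Cc1ccccc1>>O=[S:9]=[O:2].c1ccc(C/[CH:5]=[CH:4]/[CH:3]=[CH2:6])cc1`

`CC(=O)c1ccc([C@H:5]2[CH:4]=[CH:3][CH2:6][O:2][S@:9]2=O)cc1>>CC(=O)c1ccc(/[CH:5]=[CH:4]/[CH:3]=[CH2:6])cc1.O=[S:9]=[O:2]`

The two reactions drawn here belong to one class: read from left to right, each is a retro-hetero-Diels-Alder loss of sulfur dioxide from a sultine to a diene.

The one change between the two structures is the group on C5: the benzyl member has a benzyl group there, the 4-acetylphenyl member a 4-acetylphenyl group. Everything else in the two reactants is identical. Each reactant is a six-membered ring, read round as S9, O2, C6, C3, C4, C5 and back to S9, with one ring double bond, between C3 and C4. S9 also carries an oxygen outside the ring, doubly bonded to it.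

The bond changes are the same for both members. C5-S9 breaks and C6-O2 breaks, and no pair of separate atoms gets a new bond. Around the ring, C5-C4 rises to a double bond, C3-C6 rises to a double bond, C4-C3 drops to a single bond, and O2-S9 rises to a double bond.

Position of the varied group: directly on C5, a carbon of one of the two breaking bonds. In the benzyl member a methylene carbon links C5 to an unsubstituted phenyl ring. In the 4-acetylphenyl member a phenyl ring carbon is bonded straight to C5, and the acetyl group stands on the ring carbon opposite it.

Products: sulfur dioxide, built from S9, O2 and the outer oxygen, plus an open-chain diene running C6, C3, C4, C5, with a terminal methylene at C6 and the varied group on C5.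

Both members' barriers are counted from the reactant at its lowest located minimum; a gap is called only where it is larger than 1.0 kcal/mol; the barriers are given in electronic energy, all of them at B3LYP-D3(BJ)/def2-SVP; no structure is optimised anew in the solvent model: the geometries are the gas-phase ones.

The benzyl member comes to a barrier of 21.8 kcal/mol in the gas phase, the 4-acetylphenyl member to one of 18.1 kcal/mol: the two lie 3.7 kcal/mol apart, and the 4-acetylphenyl member has the lower barrier.

In a conductor-like polarizable continuum model of toluene the calculation gives 21.2 kcal/mol for the benzyl member and 17.6 kcal/mol for the 4-acetylphenyl member; the gap is 3.6 kcal/mol, and the lower barrier is the 4-acetylphenyl member's.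

Going from the gas phase to the conductor-like model of toluene, the barrier of the benzyl member moves by -0.6 kcal/mol, that of the 4-acetylphenyl member by -0.5 kcal/mol; the gap between the two, counted as the 4-acetylphenyl member's barrier less the benzyl member's, changes from -3.7 kcal/mol to -3.6 kcal/mol, by 0.1 kcal/mol.

Over 240 counted pairs, made of 221 reactions of this class, the same change of medium moves a barrier by 0.3 kcal/mol in the median and a pair's gap by 0.2 kcal/mol, sizes without sign; eight of ten gaps move by 0.4 kcal/mol or less; the order that is called in the gas phase, in 117 pairs, stands in the conductor-like model of toluene in 112, is turned round in none and is too close to call in 5; this pair is one of those counted.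

As for a further pair of this class, the gap in the gas phase stands for the gap in the conductor-like model of toluene, give or take 0.4 kcal/mol in eight cases of ten; a barrier by itself moves by 0.3 kcal/mol in the median, more than a gap (0.2 kcal/mol) but less than twice as far; how true the continuum model is lies outside these numbers.

This pair's own move of the gap, 0.1 kcal/mol, lies within the 0.4 kcal/mol that covers eight cases of ten; the order of the two holds, with the 4-acetylphenyl member the lower in the gas phase as in the conductor-like model of toluene.

How often such an estimate holds was counted on some computed cases of the class; for further cases it may hold less often.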